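`C[C:2](=O)[O:3]/[C:6](C)=[CH:5]\[C:1](CC#N)=[O:8]>>C[C:2](=O)[O:8]/[C:1](CC#N)=[CH:5]\[C:6](C)=[O:3]`

`C[C:2](=O)[O:3]/[C:6](C)=[CH:5]\[C:1](c1ccoc1)=[O:8]>>C[C:2](=O)[O:8]/[C:1](c1ccoc1)=[CH:5]\[C:6](C)=[O:3]`

Taken from left to right as drawn, the one reaction is a 1,5-shift of an acyl group between the two oxygens of an enol ester of a 1,3-dicarbonyl compound and so is the other.

The single change between the two structures is the group on C1: a cyanomethyl group in the cyanomethyl member, a 3-furyl group in the 3-furyl member. On the left-hand side of each reaction stands an enol ester: the acetyl carbon C2 is bonded to O3, O3 is bonded to C6, C6 is double-bonded to C5, and C5 is joined to the ketone carbon C1, whose carbonyl oxygen is O8. On the right-hand side the acetyl group sits on the other oxygen: C2 is bonded to O8, C1 is the enol carbon, and C6 is the ketone carbon, with O3 as its carbonyl oxygen. From left to right in both members, O8-C2 forms and O3-C2 breaks; C1-C5 rises to a double bond and C6-O3 rises to a double bond; O8-C1 drops to a single bond and C5-C6 drops to a single bond. On each side the varied group is bonded to C1, itself an atom whose bonds change, and C1 is next to O8, the oxygen that carries the acetyl group on the right-hand side. The cyanomethyl group is attached through its methylene carbon, with the cyano group one carbon beyond it; the 3-furyl group is attached through a ring carbon.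

The reaction energies compared come from the single level B3LYP-D3(BJ)/def2-SVP, for the gas phase; right-hand side less left-hand side, taken between the reactant and the product, each at its lowest located minimum: that is either member's reaction energy; reaction energies are ranked with their signs, the more negative being the lower, and not ranked at 1.0 kcal/mol or less apart; the structures of reactants and products were optimised once, at B3LYP-D3(BJ)/def2-SVP, and their harmonic frequencies come from that level too; a molecule's zero-point-corrected energy takes in, beside the electronic energy, the energy that its harmonic vibrations keep at absolute zero.

The reaction energies in electronic energy are 1.3 kcal/mol (the cyanomethyl member) and 0.0 kcal/mol (the 3-furyl member); the 3-furyl member's reaction energy is the lower of the two, by 1.3 kcal/mol.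

For the reaction energy in the zero-point-corrected energy the calculation returns 1.2 kcal/mol for the cyanomethyl member and -0.3 kcal/mol for the 3-furyl member; the 3-furyl member's reaction energy is the lower of the two, by 1.5 kcal/mol.

Run the 3-furyl member's reaction forwards and the cyanomethyl member's backwards, on paper: the energy of that exchange is the 3-furyl member's reaction energy less the cyanomethyl member's.

The shifts from electronic energy to the zero-point-corrected energy are -0.1 kcal/mol (the cyanomethyl member) and -0.3 kcal/mol (the 3-furyl member); the difference was -1.3 kcal/mol and becomes -1.5 kcal/mol: a change of 0.2 kcal/mol.

The count for this class covers 294 pairs built from 224 reactions: the median shift of a reaction energy is 0.3 kcal/mol in size, the median change of a difference 0.1 kcal/mol; eight in ten differences change by 0.3 kcal/mol or less; a lower member is named in electronic energy in 76 pairs; in the zero-point-corrected energy that member stays lower in 69, gives way in none, and the call is too close in 7; that count includes this pair.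

For one more pair from the class, carry the difference in electronic energy over unchanged; eight times out of ten the difference in the zero-point-corrected energy lies within 0.3 kcal/mol of that; the lower member stays the lower in 69 of 76 pairs that can be ranked; one reaction energy alone shifts by 0.3 kcal/mol in the median, at least double the 0.1 kcal/mol of a difference; what is measured is the change of the kind of energy, not the error of the harmonic treatment.

This pair: a change of 0.2 kcal/mol in the difference, within the 0.3 kcal/mol that covers eight pairs in ten; and the 3-furyl member keeps the lower reaction energy from electronic energy to the zero-point-corrected energy.

How often such an estimate holds was counted on some computed cases of the class; for further cases it may hold less often.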